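Three bonds are at stake in `CCc1cc(C)c[n:6]c1.[CH2:2]1[O:9][O:7]1>>CCc1cc(C)c[n+:6]([O-:9])c1.[CH2:2]=[O:7]`: N6-O9 forms, O9-O7 breaks and O9-C2 breaks. Reading the drawing, O9 leaves the three-membered ring of `[CH2:2]1[O:9][O:7]1` and ends up on the ring nitrogen of `CCc1cncc(C)c1`, giving `CCc1cc(C)c[n+]([O-])c1`. C2 and O7 stay joined, and O7-C2 rises to a double bond in `C=O`. The step drawn here, read from left to right, is an oxidation of a pyridine at nitrogen to its N-oxide by a dioxirane.

Before I plan anything around this step, I want one figure for its barrier. How high is it, and what does that figure depend on? One saddle point can be quoted as several numbers, all of them correct, so I need to know which is which. Which kind of energy is being quoted? Which method stands behind it? How far does the figure move when either one is swapped?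

Start with the plain convention. What follows is electronic energy at ωB97M-V/def2-TZVP on geometries from B3LYP-D3(BJ)/def2-SVP in the gas phase, with each barrier counted from the separated molecules, wherever nothing else is named. The saddle point of this step stands at a barrier of 19.1 kcal/mol above the separated molecules, in electronic energy at ωB97M-V/def2-TZVP//B3LYP-D3(BJ)/def2-SVP in the gas phase.

Now the kinds of energy, one at a time. Zero-point energy is the vibrational energy a molecule holds even at absolute zero. With that term in, the step shows a barrier of 19.1 kcal/mol above the separated molecules, in electronic energy with zero-point energy at ωB97M-V/def2-TZVP//B3LYP-D3(BJ)/def2-SVP in the gas phase. Enthalpy comes next, with a barrier of 19.1 kcal/mol above the separated molecules, in enthalpy at ωB97M-V/def2-TZVP//B3LYP-D3(BJ)/def2-SVP in the gas phase. Free energy is the next column to read, and there the calculation has a barrier of 29.3 kcal/mol above the separated molecules, in free energy (harmonic, 1 atm) at ωB97M-V/def2-TZVP//B3LYP-D3(BJ)/def2-SVP in the gas phase. The treatment of the low modes brings in a barrier of 30.4 kcal/mol above the separated molecules, in free energy (low modes after Grimme, 1 atm) at ωB97M-V/def2-TZVP//B3LYP-D3(BJ)/def2-SVP in the gas phase. The standard state is the last switch, and the harmonic treatment then gives a barrier of 27.4 kcal/mol above the separated molecules, in free energy (harmonic, 1 M) at ωB97M-V/def2-TZVP//B3LYP-D3(BJ)/def2-SVP in the gas phase. The low-mode treatment answers with a barrier of 28.5 kcal/mol above the separated molecules, in free energy (low modes after Grimme, 1 M) at ωB97M-V/def2-TZVP//B3LYP-D3(BJ)/def2-SVP in the gas phase.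

Now keep the geometries and swap the method. Side by side, the barrier in electronic energy above the separated molecules in the gas phase, always with the saddle point and the minima on both sides as optimised at B3LYP-D3(BJ)/def2-SVP, comes to 8.4 kcal/mol at B3LYP-D3(BJ)/def2-SVP, 14.3 kcal/mol at ωB97X-D/6-311+G(d,p), 17.2 kcal/mol at ωB97X-D/def2-SVP and 19.1 kcal/mol at ωB97M-V/def2-TZVP. Set against the method of the geometries, going from B3LYP-D3(BJ)/def2-SVP to ωB97X-D/6-311+G(d,p)//B3LYP-D3(BJ)/def2-SVP, in electronic energy in the gas phase, raises the barrier, counted from the separated molecules, by 5.9 kcal/mol. In the same way, going from B3LYP-D3(BJ)/def2-SVP to ωB97X-D/def2-SVP//B3LYP-D3(BJ)/def2-SVP, in electronic energy in the gas phase, raises the barrier, counted from the separated molecules, by 8.8 kcal/mol.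

Where does the step lead? The step has a reaction energy of -31.0 kcal/mol between the minima at the two ends of the path, in electronic energy at ωB97M-V/def2-TZVP//B3LYP-D3(BJ)/def2-SVP in the gas phase. The path shows a reaction energy of -37.3 kcal/mol between the minima at the two ends of the path, in electronic energy at B3LYP-D3(BJ)/def2-SVP in the gas phase.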